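How high is the barrier of this step, when one saddle point can be quoted with so many different numbers?

Start from the drawing: `C1CC1/[CH:3]=[CH:6]/[CH:7]=[CH2:9].CC(=O)OC[CH:5]=[O:2]>>CC(=O)OC[C@@H:5]1[C@H:3](C2CC2)[CH:6]=[CH:7][CH2:9][O:2]1`. The cyclopropyl ring stands on C3, one end of the diene, and C9 at the other end is a plain methylene. On the aldehyde, C5 carries the acetoxymethyl group and O2 is the carbonyl oxygen. Two bonds form, C3-C5 and C9-O2. C6-C7 rises to a double bond, while C3-C6, C7-C9 and C5-O2 each drops to a single bond. The transition state on this path is endo, with the reacting atoms in a ring of six.

The step drawn here, read from left to right, is a hetero-Diels-Alder reaction of a diene with a heterodienophile.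

The forecaster reasoned that an aldehyde was a weak dienophile with a strong carbon-oxygen pi bond. It reasoned that the cyclopropyl group and the ester-bearing carbon would activate the partners modestly. The forecaster expected an added cost from bringing the diene into its cisoid shape. It thought that forming C3-C5 between two substituted carbons would cost energy too. For the reaction energy, the forecaster reasoned that two sigma bonds replacing two pi bonds would release energy. It expected the strong carbonyl pi bond to take back part of that gain, and it thought the cyclopropyl group would lose some conjugation with the diene.

One convention comes before any energy: unless something else is named, barriers are counted from the separated molecules and given in electronic energy, in the gas phase, at ωB97M-V/def2-TZVP//B3LYP-D3(BJ)/def2-SVP. Here the calculation gives a barrier of 23.9 kcal/mol in electronic energy above the separated molecules at ωB97M-V/def2-TZVP//B3LYP-D3(BJ)/def2-SVP in the gas phase. On the height of the climb, the blind forecast of 26.0 kcal/mol for the barrier in electronic energy above the separated molecules at ωB97M-V/def2-TZVP//B3LYP-D3(BJ)/def2-SVP in the gas phase turned out 2.1 kcal/mol too high.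

Now take the same saddle point through the other kinds of energy. The first stop is zero-point energy, with a barrier of 26.4 kcal/mol in electronic energy with zero-point energy above the separated molecules at ωB97M-V/def2-TZVP//B3LYP-D3(BJ)/def2-SVP in the gas phase. Enthalpy is the next stop, at a barrier of 25.3 kcal/mol in enthalpy above the separated molecules at ωB97M-V/def2-TZVP//B3LYP-D3(BJ)/def2-SVP in the gas phase. Free energy comes next, where the saddle point stands at a barrier of 40.4 kcal/mol in free energy (harmonic, 1 atm) above the separated molecules at ωB97M-V/def2-TZVP//B3LYP-D3(BJ)/def2-SVP in the gas phase. Going from electronic energy to free energy (harmonic, 1 atm) at B3LYP-D3(BJ)/def2-SVP in the gas phase raises the barrier, counted from the separated molecules, by 16.5 kcal/mol. A change of standard state gives a barrier of 38.5 kcal/mol in free energy (harmonic, 1 M) above the separated molecules at ωB97M-V/def2-TZVP//B3LYP-D3(BJ)/def2-SVP in the gas phase.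

The treatment of low modes after Grimme places each vibration's entropy between that of a harmonic oscillator and that of a free rotor, the softer the vibration the closer to the rotor, and it leaves zero-point energy and enthalpy harmonic. Under that treatment the saddle point stands at a barrier of 41.0 kcal/mol in free energy (low modes after Grimme, 1 atm) above the separated molecules at ωB97M-V/def2-TZVP//B3LYP-D3(BJ)/def2-SVP in the gas phase. The other standard state gives a barrier of 39.1 kcal/mol in free energy (low modes after Grimme, 1 M) above the separated molecules at ωB97M-V/def2-TZVP//B3LYP-D3(BJ)/def2-SVP in the gas phase.

That leaves where the step leads. The step closes with a reaction energy of -25.5 kcal/mol in electronic energy between the separate, relaxed molecules of the two sides at ωB97M-V/def2-TZVP//B3LYP-D3(BJ)/def2-SVP in the gas phase. The blind forecast of -19.0 kcal/mol for the reaction energy in electronic energy between the separate, relaxed molecules of the two sides at ωB97M-V/def2-TZVP//B3LYP-D3(BJ)/def2-SVP in the gas phase turned out 6.5 kcal/mol too high. The calculation reports a reaction energy of -20.7 kcal/mol in electronic energy between the minima at the two ends of the path at ωB97M-V/def2-TZVP//B3LYP-D3(BJ)/def2-SVP in the gas phase. It also has a reaction energy of -18.8 kcal/mol in electronic energy between the minima at the two ends of the path at B3LYP-D3(BJ)/def2-SVP in the gas phase.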